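`C/[N:4]=[CH:8]\[C:5](O)=[O:7]`

Student: How far does the barrier of this ring closure depend on the level at which it is evaluated?

Tutor: Begin with the ring in which the bonds change. The reacting atoms are N4, C8, C5 and O7, and at the saddle point they form a ring of four atoms. The reactant is `C/N=C\C(=O)O`, with labels `C/[N:4]=[CH:8]\[C:5](O)=[O:7]`. In it N4 carries a methyl group and is doubly bonded to C8. C8 is joined to C5, the carbon of the acid group, and C5 holds a hydroxyl group and the carbonyl oxygen O7. The product is `C[n:4]1[cH:8][c:5](O)[o:7]1`. Read the two drawings side by side. The bond N4-O7 forms, and a four-membered ring closes. C8-N4 drops to a single bond, C5-C8 rises to a double bond, and C5-O7 drops to a single bond. Only one bond is new; the other three keep their atoms joined and change their order.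

The saddle point and the minima on both sides of it were optimised at B3LYP-D3(BJ)/def2-SVP. Every other level enters as a single point on those geometries. Now two things are open. What does each of the other levels do to the barrier? And how high is the barrier at each of them?

A convention comes before any energy: what follows is electronic energy at B3LYP-D3(BJ)/def2-SVP in the gas phase wherever nothing else is named, with each barrier counted from the minimum at the reactant end of the path.

Take the dispersion term as the opening item, keeping the basis set. At B3LYP-D3(BJ)/def2-SVP, in electronic energy, the D3(BJ) dispersion term moves the barrier, counted from the minimum at the reactant end of the path, by 0.1 kcal/mol, which counts as about the same.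

Next come the two levels with the other basis set, one after another. Set against B3LYP-D3(BJ)/def2-SVP, M06-2X/def2-TZVP//B3LYP-D3(BJ)/def2-SVP raises the barrier, counted from the minimum at the reactant end of the path, by 2.9 kcal/mol, both in electronic energy in the gas phase. For the remaining level, set against B3LYP-D3(BJ)/def2-SVP, ωB97M-V/def2-TZVP//B3LYP-D3(BJ)/def2-SVP moves the barrier, counted from the minimum at the reactant end of the path, by 0.4 kcal/mol, which counts as about the same, both in electronic energy in the gas phase.

With the shifts told, the barriers themselves can stand in the same order of levels. For the closure of N4-O7, the barrier in electronic energy above the minimum at the reactant end of the path in the gas phase, always with the saddle point and the minima on both sides as optimised at B3LYP-D3(BJ)/def2-SVP, comes to 85.8 kcal/mol at B3LYP-D3(BJ)/def2-SVP, 85.7 kcal/mol at B3LYP/def2-SVP, 88.7 kcal/mol at M06-2X/def2-TZVP and 85.4 kcal/mol at ωB97M-V/def2-TZVP.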